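What is the barrier of this step, and what value does it take from each starting point and at each level? In `[N-:3]=[N+:7]=[O:9].Brc1ccc(C[C:4]#[CH:6])cc1>>Brc1ccc(C[c:4]2[n:3][n:7][o:9][cH:6]2)cc1` the alkyne carbon C4 carries a methylene group that leads to a bromine-bearing benzene ring, and C6 carries a hydrogen. N3 and O9 are the two ends of a three-atom chain around N7, and as drawn N3 bears the negative charge and N7 the positive one. Two bonds form: O9-C6 and N3-C4. The product holds a five-membered ring. As drawn, from left to right, this step is a 1,3-dipolar cycloaddition of nitrous oxide to an alkyne.

The forecaster judged the dipole a very poor one. The forecaster reasoned that the central nitrogen was strongly bound to both ends and that the frontier orbitals lay far apart. Much distortion energy should be needed before orbital overlap paid back. The forecaster judged the alkyne unactivated. Its benzylic group should neither withdraw nor donate strongly. Both features should push the barrier up. For the reaction energy the forecaster reasoned that two new sigma bonds and the spent alkyne pi bond would be set against the strong internal bonding that the dipole must give up. It thought the weak nitrogen-oxygen bond beside a nitrogen-nitrogen bond in the new ring would hold back the gain. The step should still run downhill, but only moderately.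

The setting, unless another is named: electronic energy, ωB97M-V/def2-TZVP//B3LYP-D3(BJ)/def2-SVP, the gas phase, with a barrier measured from the separated molecules. The calculation finds a 28.9 kcal/mol barrier above the separated molecules, in electronic energy at ωB97M-V/def2-TZVP//B3LYP-D3(BJ)/def2-SVP in the gas phase. The blind forecast of 31.0 kcal/mol for the barrier in electronic energy above the separated molecules at ωB97M-V/def2-TZVP//B3LYP-D3(BJ)/def2-SVP in the gas phase lies 2.1 kcal/mol over the calculated value.

The count can start elsewhere, at the complex that the two partners form. From that zero the saddle point stands at a 32.5 kcal/mol barrier above the complex of the two partners, in electronic energy at ωB97M-V/def2-TZVP//B3LYP-D3(BJ)/def2-SVP in the gas phase. Counted from the complex of the two partners the barrier in electronic energy at B3LYP-D3(BJ)/def2-SVP in the gas phase is 4.9 kcal/mol higher than counted from the separated molecules. The depth of the complex is no sharp number here: in a double-zeta basis close partners borrow each other's basis functions, and that lowers both the complex and the transition state by a few kcal/mol against the separated molecules.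

Next comes the level of theory, with the geometries left as they stand. With the saddle point and the minima on both sides kept as optimised at B3LYP-D3(BJ)/def2-SVP, the barrier in electronic energy above the separated molecules in the gas phase comes to 23.6 kcal/mol at B3LYP-D3(BJ)/def2-SVP, 27.5 kcal/mol at M06-2X/6-31G(d), 24.2 kcal/mol at PBE0-D3(BJ)/def2-SVP, 26.4 kcal/mol at PBE0-D3(BJ)/def2-TZVP and 28.9 kcal/mol at ωB97M-V/def2-TZVP. Step by step, in electronic energy in the gas phase, the change from B3LYP-D3(BJ)/def2-SVP to M06-2X/6-31G(d)//B3LYP-D3(BJ)/def2-SVP raises the barrier, counted from the separated molecules, by 3.9 kcal/mol. Next, in electronic energy in the gas phase, the change from B3LYP-D3(BJ)/def2-SVP to PBE0-D3(BJ)/def2-SVP//B3LYP-D3(BJ)/def2-SVP moves the barrier, counted from the separated molecules, by 0.6 kcal/mol: the two values count as about the same. In the third comparison, in electronic energy in the gas phase, the change from B3LYP-D3(BJ)/def2-SVP to PBE0-D3(BJ)/def2-TZVP//B3LYP-D3(BJ)/def2-SVP raises the barrier, counted from the separated molecules, by 2.8 kcal/mol.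

Now the end of the path. The step has a reaction energy that comes to -42.1 kcal/mol between the minima at the two ends of the path, in electronic energy at ωB97M-V/def2-TZVP//B3LYP-D3(BJ)/def2-SVP in the gas phase. It also shows a reaction energy that comes to -40.2 kcal/mol between the minima at the two ends of the path, in electronic energy at B3LYP-D3(BJ)/def2-SVP in the gas phase. The two sides have a reaction energy that comes to -45.7 kcal/mol between the separate, relaxed molecules of the two sides, in electronic energy at ωB97M-V/def2-TZVP//B3LYP-D3(BJ)/def2-SVP in the gas phase. The blind forecast of -24.0 kcal/mol for the reaction energy in electronic energy between the separate, relaxed molecules of the two sides at ωB97M-V/def2-TZVP//B3LYP-D3(BJ)/def2-SVP in the gas phase lies 21.7 kcal/mol over the calculated value.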